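`O=[C:4]1[CH2:5][C@:7](c2ccco2)(C(F)(F)F)[O:6]1`

The bonds to follow are C5-C4, C7-O6, C5-C7 and O6-C4, all of them labelled in `O=[C:4]1[CH2:5][C@:7](c2ccco2)(C(F)(F)F)[O:6]1>>O=[C:4]=[O:6].FC(F)(F)[C:7](c1ccco1)=[CH2:5]`. The step drawn here, read from left to right, is a loss of carbon dioxide from a beta-lactone ([2+2] cycloreversion to an alkene).

The left side is one molecule, `O=[C:4]1[CH2:5][C@:7](c2ccco2)(C(F)(F)F)[O:6]1`, built on a four-membered ring that runs C4, C5, C7, O6 and back to C4. C4 is the carbonyl carbon of the lactone: it carries the unlabelled oxygen through a double bond, and it has single bonds to O6 and C5. C5 is a methylene carbon with two hydrogens, placed between C4 and C7. O6 is the ring oxygen, singly bonded to C4 and to C7. C7 bears four different groups: C5, O6, a trifluoromethyl group and a furan ring, joined through the furan carbon next to the furan oxygen. C7 has no hydrogen, and it is the one stereocentre of the molecule, drawn as a single enantiomer.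

Two ring bonds break, C5-C4 and C7-O6, and they lie on opposite sides of the ring. The other two ring bonds stay: C5-C7 rises to a double bond, and O6-C4 rises to a double bond. The four ring atoms thus part into two pairs, C4 with O6 and C5 with C7. The furan ring and the trifluoromethyl group stay on C7 throughout.

The right side holds two molecules. `O=[C:4]=[O:6]` is carbon dioxide, where C4 now bears two double bonds, one to O6 and one to the carbonyl oxygen. `[CH2:5]=[C:7](c1ccco1)C(F)(F)F` is an alkene with the new double bond C5-C7. C7 has three neighbours now, the furan ring, the trifluoromethyl group and C5, so the stereocentre is gone, and C5 is a methylene end with its two hydrogens.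

B3LYP-D3(BJ)/def2-SVP for energies, geometries and harmonic frequencies alike, an ideal gas at 298.15 K and 1 atm; in this class one molecule passes through the saddle point, and barriers count from the reactant at its lowest located minimum. From electronic to Gibbs free energy a barrier adds three changes: zero-point energy, thermal enthalpy, and entropy times minus the temperature. 29.5 kcal/mol in electronic energy, 27.1 kcal/mol in free energy: a correction of -2.4 kcal/mol. By itself the entropy term is -0.6 kcal/mol: on one molecule's way to the saddle point, translation and nearly all rotation stay as they were. 170 reactions counted for the class: a median correction of -2.9 kcal/mol, four in five between -3.4 kcal/mol and -2.3 kcal/mol; here it lies inside that range. Taking 2.9 kcal/mol off the electronic barrier of each of these reactions gave the one in free energy to within 0.6 kcal/mol in at least four cases in five: the margin to keep. Here: 26.6 kcal/mol with the median correction, 27.1 kcal/mol by the calculation: 0.5 kcal/mol apart, inside the margin. B3LYP-D3(BJ)/def2-SVP puts this step's electronic barrier too low: on the same geometries ωB97M-V/def2-TZVP gives 39.0 kcal/mol.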